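`FC(F)(F)/[CH:8]=[CH:3]/[CH:5]=[CH2:9].CNC(=O)[CH:4]=[CH2:7]>>CNC(=O)[C@H:4]1[C@@H:8](C(F)(F)F)[CH:3]=[CH:5][CH2:9][CH2:7]1`

`C/[CH:8]=[CH:3]/[CH:5]=[CH2:9].CNC(=O)[CH:4]=[CH2:7]>>CNC(=O)[C@H:4]1[C@@H:8](C)[CH:3]=[CH:5][CH2:9][CH2:7]1`

Each of the two reactions drawn here, read from left to right, is a Diels-Alder reaction.

A single group separates the two reactions: the trifluoromethyl member has a trifluoromethyl group on C8 of its diene, and the methyl member has a methyl group on that same atom. Everything else in the drawings is common to both. Each diene is an open chain of four carbons, C9, C5, C3 and C8, with double bonds C9-C5 and C3-C8 and a methylene end at C9. The partner in both members is one and the same alkene, with the double bond C7-C4, a methylene end at C7 and a methylcarbamoyl group on C4. Two bonds form: C9-C7 joins the two methylene ends, and C8-C4 joins the two substituted ends. No bond breaks outright. C9-C5, C3-C8 and C7-C4 each drop to a single bond, and C5-C3 rises to a double bond. The changed group sits on an atom that gains a bond. Each product is a six-membered carbocycle, the ring C4, C8, C3, C5, C9, C7, with its one double bond at C5-C3. The methylcarbamoyl group stands on C4 and the varied group on the neighbouring ring atom C8, and both of these ring carbons are stereocentres with the configuration as drawn.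

The barriers are told in electronic energy, in the gas phase; a gap is called only where it is larger than 1.0 kcal/mol; one set of geometries, from B3LYP-D3(BJ)/def2-SVP, serves both levels; the zero of both barriers is the separated molecules. At B3LYP-D3(BJ)/def2-SVP the calculation gives 6.9 kcal/mol for the trifluoromethyl member and 10.5 kcal/mol for the methyl member: the two lie 3.6 kcal/mol apart, and the trifluoromethyl member has the lower barrier. The barriers at B3LYP-D3(BJ)/def2-TZVP are 13.5 kcal/mol for the trifluoromethyl member and 15.0 kcal/mol for the methyl member, a gap of 1.5 kcal/mol with the trifluoromethyl member as the lower. The barriers move by +6.6 kcal/mol for the trifluoromethyl member and by +4.5 kcal/mol for the methyl member between B3LYP-D3(BJ)/def2-SVP and B3LYP-D3(BJ)/def2-TZVP; the gap, the methyl member's barrier less the trifluoromethyl member's, goes from +3.6 kcal/mol to +1.5 kcal/mol: a move of 2.1 kcal/mol. For the 3,505 pairs counted in this class, which 3,749 reactions make up, 4.1 kcal/mol is the median size of a barrier's move and 0.3 kcal/mol that of a gap's; eight of ten gaps move by 0.7 kcal/mol or less; of the 2,051 pairs whose gap is called at B3LYP-D3(BJ)/def2-SVP, the order is kept at B3LYP-D3(BJ)/def2-TZVP by 1,809, turned round by 2 and too close to call for 240; this pair is one of those counted. With a further pair of the class in view, the estimate of the gap at B3LYP-D3(BJ)/def2-TZVP is the gap at B3LYP-D3(BJ)/def2-SVP, to within 0.7 kcal/mol in eight cases of ten; a barrier by itself moves by 4.1 kcal/mol in the median, at least twice as far as a gap (0.3 kcal/mol); none of these numbers says how accurate either level is. This pair's own move of the gap, 2.1 kcal/mol, lies beyond the 0.7 kcal/mol of eight in ten; and the order stands: the lower barrier is the trifluoromethyl member's at B3LYP-D3(BJ)/def2-SVP and at B3LYP-D3(BJ)/def2-TZVP.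

How often such an estimate holds was counted on some computed cases of the class; for further cases it may hold less often.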